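What barrier does this step have in two kinds of calculation, and what do I allow for on a next step of its class?

Start with the groups on and next to the reacting atoms, as they stand in `C[S@@:3]([C@@H:1](C#N)[CH3:7])=[O:6]>>N#C[CH:1]=[CH2:7].C[S:3][OH:6]`. The step drawn here, read from left to right, is a sulfoxide syn elimination. The reactant on the left is one neutral molecule, `[CH3:7][C@H:1](C#N)[S@:3](C)=[O:6]`. Its sulfur, S3, carries a methyl group, the oxygen O6 through a double bond, and the carbon C1. Besides S3, the carbon C1 bears a hydrogen and the cyano group, and its fourth neighbour is C7, the carbon of a methyl group. H7 is one of the three hydrogens on C7. Both C1 and S3 are drawn as stereocentres. Along the bonds as drawn, O6 reaches H7 through S3, C1 and C7.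

Now the changes. The H7-C7 bond breaks, and H7 goes over to O6, where the new H7-O6 bond forms. The C1-S3 bond breaks as well, and this parts the molecule in two. The C7-C1 bond rises to a double bond, and the S3-O6 bond drops to a single bond. At the saddle point the reacting atoms H7, O6, S3, C1 and C7 form a ring of five atoms. On the right stand two molecules. In the alkene `[CH2:7]=[CH:1]C#N`, C1 keeps its cyano group and its hydrogen, and C7 is now a methylene end. In `C[S:3][OH:6]`, S3 keeps its methyl group and O6 now bears the former H7.

On geometries from B3LYP-D3(BJ)/def2-SVP throughout: electronic energies in the gas phase, with barriers from the reactant at its lowest located minimum. At B3LYP-D3(BJ)/def2-SVP this step's barrier is 19.3 kcal/mol, at B3LYP-D3(BJ)/def2-TZVP 26.3 kcal/mol: a move by +7.0 kcal/mol. That move has a median of +6.5 kcal/mol in its class (48 steps computed alike) and runs from +5.8 kcal/mol to +7.3 kcal/mol in eight of ten: this step lies inside that span. The barrier at B3LYP-D3(BJ)/def2-SVP with the class's median added came within 0.8 kcal/mol of the barrier at B3LYP-D3(BJ)/def2-TZVP in eight of ten or more of these steps: allow for as much on a next step of the class. For this step too the sum came within the allowance: 25.8 kcal/mol, 0.5 kcal/mol from its barrier at B3LYP-D3(BJ)/def2-TZVP; taken as it is, the barrier at B3LYP-D3(BJ)/def2-SVP misses that at B3LYP-D3(BJ)/def2-TZVP by 7.0 kcal/mol; this step is one of the 48 steps counted. This step's barrier is better taken from ωB97M-V/def2-TZVP, which on the same geometries gives 33.3 kcal/mol.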